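A: How high is the barrier here?

B: Start with the drawing: `Clc1ccc(C2=CC[N:8]([C@H:5]3[CH2:3][CH2:4][CH2:2][CH2:1][C@H:6]3[OH:7])CC2)cc1`

A: What is moving?

B: No bond forms or breaks: this is a cyclohexane ring leaving its chair. The moving part runs C6-C1-C2-C4-C3-C5, around the carbocycle. A hydroxyl group sits on C6, and C5 carries N8, the nitrogen of a tetrahydropyridine ring with a chlorophenyl group at its far end.

A: How do those two groups stand?

B: O7 on C6 is axial and N8 on C5 is equatorial in the starting chair.

A: What lies behind the numbers?

B: The origin of both energies and geometries is a neural network potential, OrbMol v2.

A: Tell me the forecast first.

B: The forecaster, with only the drawing and the motion in hand, began at the neighbouring O7 and N8, which sat gauche, and reasoned that the hydroxyl hydrogen on O7 could donate to the lone pair on N8 and hold the starting chair together in the gas phase. The axial hydroxyl was judged too small to add much strain. Leaving the chair, the forecaster argued, meant flattening part of the ring through a region where torsions about several ring bonds were eclipsed, much as in the bare ring. Flattening around C5-C6 was taken to squeeze or widen the O7-C6-C5-N8 dihedral and strain the hydrogen bond, lifting the barrier a little, though the hydroxyl could rotate and the bond would weaken rather than break. The bulky tetrahydropyridine on C5 was thought able to turn aside and stay pseudo-equatorial, while the distant chloroaryl group stayed a spectator. The twist-boat was expected to relieve some axial contacts around O7, partly offsetting the weaker hydrogen bond. The forecaster thus settled on values near those of the parent ring, with the barrier a little raised and the end point about the same.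

A: Now the calculation.

B: Counting starts at the starting form, with gas-phase electronic energy. The ring makes a climb of 10.3 kcal/mol to the saddle point. The path began from a single starting conformer. On the barrier the forecaster offered 11.2 kcal/mol, which is 0.9 kcal/mol too high.

A: And the end of the path?

B: The end lies 5.4 kcal/mol above the start. The forecast of 5.8 kcal/mol for the end minus the start was 0.4 kcal/mol too high. The path also carries a barrier of 4.9 kcal/mol for the way back.

A: What shape does the ring take along the way?

B: The two minima are a chair and a twist-boat. The ring's puckering amplitude goes from 0.59 Å in the chair to 0.59 Å at the top and to 0.78 Å in the twist-boat.

A: What reference stands behind those energies?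

B: The potential imitates ωB97M-V with def2-TZVPD.

A: Is this chair the lower one?

B: Whether this chair is the lower of the two was not computed.

A: And the far chair?

B: The inverted chair lies beyond this step and was not computed.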